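In `C/[N:1]=[CH:6]/[C:7](F)=[N+:2]=[N-:4]>>C[n:1]1[cH:6][c:7](F)[n:2][n:4]1`, N1 carries a methyl group, C6 one hydrogen and C7 a fluorine. The step drawn here, read from left to right, is a ring closure of an alpha-diazoimine to a 1,2,3-triazole. The open chain starts at the imine nitrogen N1, double-bonded to C6; a single bond, C6-C7, links that imine carbon to the diazo carbon C7. The diazo group ends in N4, with the formal positive charge on N2 and the formal negative charge on N4. The new bond is N1-N4, which forms between the imine nitrogen and the terminal diazo nitrogen. In a Kekulé drawing of the product, N1-C6 and C7-N2 drop to single bonds and C6-C7 rises to a double bond. The new ring is five-membered and carries no formal charges; N1 now bears the methyl group, C6 and N4.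

Gas phase, electronic energies, barriers from the reactant at its lowest located minimum; the geometries come from B3LYP-D3(BJ)/def2-SVP. This step's barrier reads 6.7 kcal/mol at B3LYP/def2-SVP and 6.0 kcal/mol at B3LYP-D3(BJ)/def2-SVP, a move by -0.7 kcal/mol. For that change the class's median is -0.7 kcal/mol over 92 steps computed alike; eight of ten lie between -1.1 kcal/mol and 0.0 kcal/mol; this step lies inside that span. The barrier at B3LYP-D3(BJ)/def2-SVP of a next step computed alike is estimated by its barrier at B3LYP/def2-SVP with the class's median added, give or take 0.7 kcal/mol: among the steps counted the allowance covered eight of ten or more. With no median added, this step's two barriers, 6.7 kcal/mol and 6.0 kcal/mol, are 0.7 kcal/mol apart; adding the median gives 6.0 kcal/mol and leaves 0.0 kcal/mol: within the allowance. The 92 steps counted include this step.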